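`[CH3:9][OH:5].COC(=O)OC[C:4](C)=[O:6]`

How are H9-C4 and H5-O6 made, and H9-C9 and O5-H5 broken, in `[CH3:9][OH:5].COC(=O)OC[C:4](C)=[O:6]>>[CH2:9]=[O:5].COC(=O)OC[C@H:4](C)[OH:6]`?

As drawn, from left to right, this step is an uncatalysed transfer of two hydrogens from an alcohol to a carbonyl group.

The alcohol is methanol, `[CH3:9][OH:5]`. Its C9 carries H9 and two further hydrogens, and its O5 carries H5. The other molecule, `COC(=O)OC[C:4](C)=[O:6]`, is a ketone: C4 is double-bonded to O6 and bears a methyl group and a methylene group, and that methylene group is joined through an oxygen to a methyl carbonate group. H9 passes from C9 to C4: H9-C9 breaks and H9-C4 forms. H5 passes from O5 to O6: O5-H5 breaks and H5-O6 forms. C9-O5 rises to a double bond, and C4-O6 drops to a single bond. The products are formaldehyde, `[CH2:9]=[O:5]`, and the alcohol `COC(=O)OC[C@H:4](C)[OH:6]`, in which C4 bears the former H9, O6 with the former H5, the methyl group and the methylene group. These four different substituents make C4 a stereocentre, and the drawing gives it one configuration.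

A solvent model enters by single points alone, on the geometries optimised in the gas phase; as its zero a barrier has the separated molecules; all barriers rest on electronic energies from B3LYP-D3(BJ)/def2-SVP. The barrier of this step is 24.8 kcal/mol in a conductor-like polarizable continuum model of acetonitrile, 24.2 kcal/mol in the SMD (solvation model based on density) continuum model of acetonitrile, and the shift is -0.6 kcal/mol. Across the 249 steps counted in this class, this change of model moves the barrier by -0.8 kcal/mol in the median; -1.0 kcal/mol to -0.5 kcal/mol covers eight of ten steps; this step belongs to those counted and lies within that span. As for a further step of this class, the barrier in the conductor-like model of acetonitrile less 0.8 kcal/mol serves as the estimate of the one in the SMD model of acetonitrile, the margin being 0.3 kcal/mol, the farthest that the span runs from its median; no error of a continuum model is in that margin, only the spread of the shift. On the present step 24.8 kcal/mol less 0.8 kcal/mol comes out at 24.0 kcal/mol, while the SMD model of acetonitrile gives 24.2 kcal/mol; the two lie 0.2 kcal/mol apart, inside the margin; the barrier in the conductor-like model of acetonitrile, left as it is, lies 0.6 kcal/mol from the value computed in the SMD model of acetonitrile. On the same geometries the more reliable ωB97M-V/def2-TZVP puts this step's gas-phase barrier 9.5 kcal/mol higher than B3LYP-D3(BJ)/def2-SVP does.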